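Student: How does this nitrile oxide add to the furyl enal, which new bond gets there when, and how high is the climb?

Start with the drawing: `C[C:3]#[N+:5][O-:6].O=C/[CH:1]=[CH:2]/c1ccco1>>C[C:3]1=[N:5][O:6][C@H:1](C=O)[C@H:2]1c1ccco1`. To name the two molecules, partner A is `C[C:3]#[N+:5][O-:6]`, which bears C3, N5 and O6, and partner B is `O=C/[CH:1]=[CH:2]/c1ccco1`, which bears C1 and C2. C3 carries a methyl group and is triply bonded to N5, which bears a formal positive charge; O6 next to it bears the formal negative one. In partner B, C1 carries the aldehyde group and C2 carries the furan ring. Two bonds form, C3-C2 and O6-C1, and with N5 the reacting atoms make a ring of five atoms. In the drawn product C3-N5 drops to a double bond and C2-C1 drops to a single bond. The path considered is the one in which the aldehyde carbonyl group is s-cis to the reacting double bond.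

What would one say from the structures alone? The forecaster mistook the carbon end of the dipole for its nucleophilic end, which in a nitrile oxide is the oxygen, and reasoned that the alkene carbon beta to the carbonyl is the electrophilic one. It reasoned that the aldehyde lowers the empty orbital of the alkene and that the furan ring polarizes the double bond further. On that reasoning the carbon-carbon bond should be the more advanced one, and the oxygen end was expected to trail. The forecaster expected the forming carbon-carbon contact to be the shorter of the two. For the barrier, the forecaster thought that the supposed electronic match would help and that some loss of conjugation would cost a little.

Now the geometry. The optimised saddle point has lengths of 2.08 Å for C3-C2 and 2.28 Å for O6-C1 at the transition state. For the carbon-carbon contact, the forecast of 2.20 Å for C3-C2 was 0.12 Å too long, which counts as a hit. The forecast of 2.42 Å for O6-C1 was 0.14 Å too long, which counts as a hit.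

How far has each bond come? A word on terms: by bond order is meant the Wiberg bond order in the IAO basis, by charge the IAO charge, at B3LYP-D3(BJ)/def2-SVP. In the calculation, C3-C2 has covered 38% of the way to its product bond order at the transition state, and O6-C1 has covered 25% of the way to its product bond order. Following the whole path, along the path O6-C1 lags behind C3-C2, and the path has a single stage. As to the two bonds at the saddle point itself, the blind forecast that C3-C2 would be further along than O6-C1 at the transition state has the numbers leaning its way: they put C3-C2 ahead, though not by enough on every measure for a firm call.

Only now the energy. By convention, energies are given in electronic energy at ωB97M-V/def2-TZVP//B3LYP-D3(BJ)/def2-SVP in the gas phase, unless something else is named, and a barrier is counted from the complex of the two partners. The climb comes out as a 16.7 kcal/mol barrier in electronic energy above the complex of the two partners at ωB97M-V/def2-TZVP//B3LYP-D3(BJ)/def2-SVP in the gas phase. Set against that value, the blind forecast of 13.0 kcal/mol for the barrier in electronic energy above the complex of the two partners at ωB97M-V/def2-TZVP//B3LYP-D3(BJ)/def2-SVP in the gas phase was 3.7 kcal/mol too low. Where does the step end? The ring closes with a reaction energy in electronic energy between the minima at the two ends of the path at ωB97M-V/def2-TZVP//B3LYP-D3(BJ)/def2-SVP in the gas phase that comes to -37.6 kcal/mol.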